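The two partners are `N[CH:8]=[O:6]` and `C[CH:4](C)[CH2:9]N`. In the first, the carbonyl carbon C8 bears an amino group and is doubly bonded to O6. In the second, C4 carries two methyl groups and the hydrogen H4, and its neighbour C9 carries an amino group and the hydrogen H9. The products are `N[CH2:8][OH:6]` and `C[C:4](C)=[CH:9]N`.

Which bonds must change? H4-C4 breaks and C8-H4 forms, so one hydrogen passes from carbon to carbon. H9-C9 breaks and O6-H9 forms, so the other hydrogen passes from carbon to oxygen. C4-C9 rises to a double bond, and C8-O6 drops to a single bond. At the transition state the reacting atoms form a ring of six atoms.

What would one expect from the structures alone? The forecaster reasoned that the product side should lie above the reactant complex, so that the transition state would come late and look like the products. The forecaster pictured H9 as proton-like and expected its bond to oxygen to form easily. It reasoned that H4 would travel as a hydride toward a reluctant carbonyl carbon, so O6-H9 should change before C8-H4. From this uneven motion the forecaster inferred that the path would run in two stages through a single transition state. The forecaster judged that breaking two bonds from carbon to hydrogen against a weak acceptor should cost a great deal, and it guessed a barrier on that ground.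

Two conventions are needed for following the path. For the energies, barriers are counted from the complex of the two partners; unless something else is named they are given in electronic energy, in the gas phase, at B3LYP-D3(BJ)/def2-SVP. For the bonds, bond orders are Wiberg bond orders in the IAO basis.

Where do the four bonds to hydrogen stand on the reactant side of the climb? The calculation finds that 24% into the stretch of the path in which the bonds change, the electronic energy at B3LYP-D3(BJ)/def2-SVP in the gas phase stands at 42.1 kcal/mol above the complex of the two partners; C8-H4 is 1.66 Å long (bond order 0.11), O6-H9 is 1.64 Å long (0.08), H4-C4 is 1.10 Å long (0.82), H9-C9 is 1.09 Å long (0.85).

How high is the top? The path reaches a barrier in electronic energy above the complex of the two partners at B3LYP-D3(BJ)/def2-SVP in the gas phase that comes to 69.4 kcal/mol. A single-point energy on the same geometry yields a barrier in electronic energy above the complex of the two partners at ωB97M-V/def2-TZVP//B3LYP-D3(BJ)/def2-SVP in the gas phase that comes to 72.5 kcal/mol. On the height, the blind forecast of 48.0 kcal/mol for the barrier in electronic energy above the complex of the two partners at B3LYP-D3(BJ)/def2-SVP in the gas phase came out 21.4 kcal/mol too low.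

Where along the stretch does this top lie? In the computed path, the transition state comes at 59% of the stretch of the path in which the bonds change. As to its position, the blind forecast that the transition state would be late does not hold: judged by how far the bond changes have come, the transition state is central.

Do the two hydrogens travel one after the other? The thing to look at is the point at which each new bond has come midway. For the carbon end, C8-H4 is half changed at 54% of the stretch of the path in which the bonds change; for the oxygen end, O6-H9 is half changed at 59% of that stretch. The sequence: the blind forecast that O6-H9 would change before C8-H4 along the path stays open: the calculation does not settle it.

How many stages does the path have? The forecast that the path would run in two stages does not hold: the path has a single stage.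

What remains is the product side, where the old bonds from C4 and C9 to their hydrogens and the new ones at C8 and O6 can be inspected once again. Beyond the top, 76% into the stretch of the path in which the bonds change, the electronic energy at B3LYP-D3(BJ)/def2-SVP in the gas phase stands at 58.6 kcal/mol above the complex of the two partners; C8-H4 is 1.12 Å long (bond order 0.82), O6-H9 is 1.00 Å long (0.72), H4-C4 is 1.66 Å long (0.12), H9-C9 is 1.62 Å long (0.15).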